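An ester group and a furan ring sit next to the reacting atoms, and the drawn reaction places them: `COC(=O)[C:5]1=[C:8](c2ccco2)[CH2:2][N:7]=[N:9][CH2:6]1>>COC(=O)[C:5]([C:8](c1ccco1)=[CH2:2])=[CH2:6].[N:7]#[N:9]`. As drawn, from left to right, this step is a retro-Diels-Alder loss of dinitrogen from a 3,6-dihydropyridazine to a diene. On the left stands one molecule, a six-membered ring of four carbons and two nitrogens. C5 is joined by a double bond to C8, C8 to C2, C2 to N7, N7 by a double bond to N9, N9 to C6, and C6 to C5. The methyl ester group is attached to C5 through its carbonyl carbon. The furan ring is attached to C8 through the ring carbon next to the furan oxygen. C2 and C6 are methylene carbons, each with two hydrogens, and each is bonded to one ring nitrogen. Neither nitrogen carries a hydrogen or a substituent. On the right stand two molecules. One is dinitrogen, made up of N7 and N9. The other is an open-chain diene with the four-carbon backbone C2, C8, C5, C6 and a methylene group at each end. Two bonds break: C2-N7 and C6-N9. The drawing shows no link between two atoms that were unconnected on the left. C2-C8 rises to a double bond, and C5-C6 rises to a double bond. C8-C5 drops to a single bond. N7-N9 rises to a triple bond. Electronic energies in the gas phase are used throughout; one set of geometries, optimised at B3LYP-D3(BJ)/def2-SVP, serves both levels; reaction energies are differences between the separate, relaxed molecules of the two sides. This step's reaction energy is -31.7 kcal/mol at B3LYP/def2-SVP and -27.9 kcal/mol at B3LYP-D3(BJ)/def2-SVP: a shift of +3.8 kcal/mol. Among the 345 steps counted for this class, the shift has its median at +3.9 kcal/mol; +3.3 kcal/mol to +5.6 kcal/mol holds eight of ten; this step is among those counted and lies inside that span. As to a further step of the class, the class's rule gives that step's reaction energy at B3LYP-D3(BJ)/def2-SVP as the one at B3LYP/def2-SVP plus 3.9 kcal/mol, allowing 1.7 kcal/mol (how far that span reaches from its median); the margin is on the shift between the two levels alone, not on how accurate either level is. Applied to this step, the rule turns -31.7 kcal/mol into -27.8 kcal/mol (plus 3.9 kcal/mol); the value computed at B3LYP-D3(BJ)/def2-SVP is -27.9 kcal/mol, 0.1 kcal/mol away, inside the margin. For steps much like this one the more reliable ωB97M-V/def2-TZVP puts the reaction energy about 7 kcal/mol lower than B3LYP-D3(BJ)/def2-SVP does, which would make it about -35 kcal/mol for this step.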